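Beside the reacting atoms of `O=C1CC[N+:1](=[CH2:9])[N-:2]1.COC(OC)[CH:8]=[CH2:4]>>COC(OC)[C@@H:8]1[N:2]2C(=O)CC[N:1]2[CH2:9][CH2:4]1` stand a carbonyl group, bonded to N2, and a dimethoxymethyl group, bonded to C8. As drawn, from left to right, this step is a 1,3-dipolar cycloaddition of an azomethine imine to an alkene. The azomethine imine has a five-membered ring of N1, N2, the carbonyl carbon and two methylene carbons. N1 carries the formal positive charge and a double bond to C9, a methylene carbon outside the ring, while N2 carries the formal negative charge. In the alkene, C4 is a terminal methylene carbon double-bonded to C8, which carries one hydrogen. Two bonds form: C9-C4 joins the two methylene carbons, and N2-C8 joins N2 to the substituted alkene carbon. C9-N1 drops to a single bond, and C4-C8 drops to a single bond. A new five-membered ring of N1, N2, C8, C4 and C9 closes, sharing both nitrogens with the original ring. Neither nitrogen carries a formal charge in the product, where each is bonded to three atoms, and C8 is a stereocentre. Barriers are heights above the separated molecules; the level is B3LYP-D3(BJ)/def2-SVP throughout, and the kind of energy is electronic; every structure stays as optimised in the gas phase; a solvent model changes the energy alone. For this step a barrier of 4.5 kcal/mol in a conductor-like polarizable continuum model of acetonitrile stands beside one of 3.6 kcal/mol in the SMD (solvation model based on density) continuum model of acetonitrile, a shift of -0.9 kcal/mol with the change of model. Among the steps counted for the class, 247 in all, this change of model moves the barrier by -0.7 kcal/mol in the median; -1.2 kcal/mol to -0.4 kcal/mol covers eight of ten steps; this step is one of the counted; it lies within that span. Should a further step of the class come up, take 0.7 kcal/mol off its barrier in the conductor-like model of acetonitrile to estimate the one in the SMD model of acetonitrile, in most cases within 0.5 kcal/mol, the farthest that the span runs from its median; that margin is on the change of model alone; more than half of the median shift is margin here (0.5 kcal/mol of 0.7 kcal/mol): the direction carries to a further step, the size much less so. Worked through for this step, 4.5 kcal/mol less 0.7 kcal/mol equals 3.8 kcal/mol, and the calculation in the SMD model of acetonitrile has 3.6 kcal/mol; the gap, 0.2 kcal/mol, lies inside the margin; the barrier in the conductor-like model of acetonitrile, left as it is, lies 0.9 kcal/mol from the value computed in the SMD model of acetonitrile.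

How often such an estimate holds was counted on some computed cases of the class; for further cases it may hold less often.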